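`O=[C:9]([O:3][CH2:10][CH3:4])[N+:7](=[O:11])[O-:5]`

Start with the bonds. O11-H4 forms. N7-C9 breaks, C10-O3 breaks, C4-H4 breaks. That is one new bond and three broken ones, all in the same step.

I write the reaction out: `O=[C:9]([O:3][CH2:10][CH3:4])[N+:7](=[O:11])[O-:5]>>[CH2:4]=[CH2:10].O=[C:9]=[O:3].[OH:11][N:7]=[O:5]`. The reactant is `[CH3:4][CH2:10][O:3][C:9](=O)[N+:7](=[O:11])[O-:5]`. An ethyl group hangs on O3. O3 sits on the carbonyl carbon C9. C9 carries the nitro group through N7. H4 is one of the hydrogens on the terminal carbon C4.

Now I walk the chain. H4 to C4, C4 to C10, C10 to O3, O3 to C9, C9 to N7, N7 to O11. O11 then takes H4, so the loop closes. At the saddle point seven of the eight named atoms form a ring. O5 is the labelled atom left outside the ring, bonded to N7.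

What comes out? C4 and C10 stay joined, and C10-C4 rises to a double bond: that is `[CH2:4]=[CH2:10]`. C9 keeps its carbonyl oxygen, and C9-O3 rises to a double bond: that is `O=C=O`. N7-O5 rises to a double bond and N7-O11 drops to a single bond: N7, O5, O11 and H4 leave as `O=NO`. Three fragments from one molecule.

The saddle point and the minima on both sides were optimised at B3LYP-D3(BJ)/def2-SVP. Every other level is a single point on those geometries.

My questions are these. How high is the barrier? By how much does the number differ when the level is changed?

I fix the convention: barriers are counted from the minimum at the reactant end of the path; unless something else is named they are given in electronic energy, in the gas phase, at B3LYP-D3(BJ)/def2-SVP.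

I take the shifts before the barriers themselves. I begin with the M06-2X single points: in electronic energy in the gas phase, the change from B3LYP-D3(BJ)/def2-SVP to M06-2X/def2-TZVP//B3LYP-D3(BJ)/def2-SVP raises the barrier, counted from the minimum at the reactant end of the path, by 6.2 kcal/mol. I go on to the last level: in electronic energy in the gas phase, the change from B3LYP-D3(BJ)/def2-SVP to ωB97M-V/def2-TZVP//B3LYP-D3(BJ)/def2-SVP raises the barrier, counted from the minimum at the reactant end of the path, by 3.9 kcal/mol.

Now the barriers themselves, level by level: on the geometries optimised at B3LYP-D3(BJ)/def2-SVP, the saddle point's and those of the minima on both sides, the barrier in electronic energy above the minimum at the reactant end of the path in the gas phase comes to 45.3 kcal/mol at B3LYP-D3(BJ)/def2-SVP, 46.3 kcal/mol at B3LYP/def2-SVP, 51.5 kcal/mol at M06-2X/def2-TZVP and 49.2 kcal/mol at ωB97M-V/def2-TZVP.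

What does the step give back between its two end minima? At the geometry's own level I find a reaction energy in electronic energy between the minima at the two ends of the path at B3LYP-D3(BJ)/def2-SVP in the gas phase that comes to -3.7 kcal/mol. Next comes a reaction energy in electronic energy between the minima at the two ends of the path at B3LYP/def2-SVP//B3LYP-D3(BJ)/def2-SVP in the gas phase that comes to -4.5 kcal/mol. After that I have a reaction energy in electronic energy between the minima at the two ends of the path at M06-2X/def2-TZVP//B3LYP-D3(BJ)/def2-SVP in the gas phase that comes to -7.1 kcal/mol. The list closes with a reaction energy in electronic energy between the minima at the two ends of the path at ωB97M-V/def2-TZVP//B3LYP-D3(BJ)/def2-SVP in the gas phase that comes to -9.4 kcal/mol.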